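The hydrogen member: `FC(F)(F)[C:3]1=[C:8](C(F)(F)F)[C@@H:5]2O[C@H:4]1[CH:6]=[CH:2]2>>FC(F)(F)[C:3]#[C:8]C(F)(F)F.o1[cH:5][cH:2][cH:6][cH:4]1`. The 3-cyanophenyl member: `N#Cc1cccc([C@:5]23O[C@H:4]([CH:6]=[CH:2]2)[C:3](C(F)(F)F)=[C:8]3C(F)(F)F)c1>>N#Cc1cccc(-[c:5]2o[cH:4][cH:6][cH:2]2)c1.FC(F)(F)[C:3]#[C:8]C(F)(F)F`. The two reactions drawn here belong to one class: read from left to right, each is a retro-Diels-Alder loss of an alkyne from a 7-oxanorbornadiene to a furan.

What stays the same in both members is the bicyclic core and the way it comes apart. The core is a six-membered carbon ring, C5, C8, C3, C4, C6 and C2, with one oxygen bridging C4 and C5. C3 and C8 share a double bond, and each of them carries a trifluoromethyl group. C2 and C6 share the other double bond, and each of them carries a hydrogen. C4 also carries a hydrogen in both members.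

Two bonds break, C5-C8 and C4-C3, and no atoms that were apart become bonded. The oxygen stays on C4 and C5 and ends up as the ring oxygen of the furan. C3-C8 becomes the triple bond of the alkyne. In the five-membered ring, C5-C2 rises to a double bond, C6-C4 rises to a double bond, and C2-C6 drops to a single bond.

The one group that differs sits on C5, directly on an atom that loses a bond. The hydrogen member has a hydrogen there. The 3-cyanophenyl member has a benzene ring there, with the cyano group meta to the link to C5. Both members release the same alkyne, with its two trifluoromethyl groups. The hydrogen member leaves furan itself, and the 3-cyanophenyl member leaves a furan with the aryl ring on C5, the carbon next to the oxygen.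

Every barrier below is computed at B3LYP-D3(BJ)/def2-SVP in the gas phase; which barrier is the lower is said only for gaps over 1.0 kcal/mol; one set of geometries, from B3LYP-D3(BJ)/def2-SVP, serves both kinds of energy, and the harmonic frequencies come from there too; for either member a barrier is the height above the reactant at its lowest located minimum; 298.15 K and 1 atm, ideal gas, are the conditions of the free energies. The barriers in electronic energy are 32.3 kcal/mol for the hydrogen member and 28.8 kcal/mol for the 3-cyanophenyl member: the 3-cyanophenyl member has the lower barrier, by 3.5 kcal/mol. In free energy, the hydrogen member has a barrier of 29.6 kcal/mol and the 3-cyanophenyl member one of 25.9 kcal/mol; the 3-cyanophenyl member's is the lower by 3.7 kcal/mol. Going from electronic energy to free energy, the barrier of the hydrogen member moves by -2.7 kcal/mol, that of the 3-cyanophenyl member by -2.9 kcal/mol; the gap, the 3-cyanophenyl member's barrier less the hydrogen member's, goes from -3.5 kcal/mol to -3.7 kcal/mol: a move of 0.2 kcal/mol. Taking the counted pairs of the class together, 202 pairs of 157 reactions, the same change of the kind of energy moves a barrier by 3.7 kcal/mol in the median and a pair's gap by 0.2 kcal/mol, sizes without sign; eight of ten gaps move by 0.5 kcal/mol or less; of the 95 pairs whose gap is called in electronic energy, the order in free energy is the same in 82, the reverse in none and too close to call in 13; the count takes in this pair too. Turning to a further pair of the class, carry the gap over from electronic energy to free energy unchanged and allow 0.5 kcal/mol, which covers eight cases of ten; a barrier by itself moves by 3.7 kcal/mol in the median, at least twice as far as a gap (0.2 kcal/mol); none of these numbers says how accurate the harmonic treatment is. For this pair the gap's move is 0.2 kcal/mol: within the 0.5 kcal/mol that covers eight cases of ten; the pair's order holds: the 3-cyanophenyl member has the lower barrier in electronic energy and in free energy.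

How often such an estimate holds was counted on some computed cases of the class; for further cases it may hold less often.

Outside that comparison, on the same geometries, the more reliable ωB97M-V/def2-TZVP gives electronic barriers of 37.9 kcal/mol for the hydrogen member and 35.8 kcal/mol for the 3-cyanophenyl member.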